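In `C[C:7](C)=[CH:3][CH:9]=[O:5]` two methyl groups sit on C7, and C3 links that carbon to the aldehyde carbon C9 with its oxygen O5. In `CS/[CH:2]=[CH:6]/C` a methylthio group sits on C2 and a methyl group on C6. The step as drawn is `C[C:7](C)=[CH:3][CH:9]=[O:5].CS/[CH:2]=[CH:6]/C>>CS[C@@H:2]1[O:5][CH:9]=[CH:3][C:7](C)(C)[C@H:6]1C`. C7-C6 forms and O5-C2 forms. C3-C9 rises to a double bond, while C7-C3, C9-O5 and C6-C2 each drop to a single bond. The ring of the product holds six atoms.

The step drawn here, read from left to right, is a hetero-Diels-Alder reaction of a heterodiene with an alkene.

The group on the alkene carbon without the donor sits under the heterodiene's two inner atoms, and the donor group on the alkene points away from them.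

How high should the barrier be? The forecaster reasoned that sulfur would push electron density onto C6. It expected C6 to reach for C7 as the electrophilic end of the aldehyde partner. The forecaster thought that the two methyl groups on C7 and the one on C6 would make this bond costly, and it expected a barrier above that of an unsubstituted pair.

And what should the step release? The forecaster reasoned that two pi bonds would be traded for two single bonds, with one double bond kept in the ring. It thought that giving up the carbonyl pi bond for a carbon-oxygen single bond would pay less than an all-carbon case. The forecaster expected the carbon with two methyl groups to cost the ring some energy, and it judged that the step should be moderately downhill.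

What does the calculation assign to the climb? Unless something else is named, an energy here is an electronic energy at ωB97M-V/def2-TZVP on geometries from B3LYP-D3(BJ)/def2-SVP in the gas phase and a barrier is counted from the separated molecules. For this step it finds a barrier that comes to 23.3 kcal/mol above the separated molecules, in electronic energy at ωB97M-V/def2-TZVP//B3LYP-D3(BJ)/def2-SVP in the gas phase. The blind forecast of 24.0 kcal/mol for the barrier in electronic energy above the separated molecules at ωB97M-V/def2-TZVP//B3LYP-D3(BJ)/def2-SVP in the gas phase proved 0.7 kcal/mol too high, which counts as a hit.

Is that the only way to count? The two partners also form a complex, a minimum at the reactant end of the path. The same saddle point carries a barrier that comes to 29.3 kcal/mol above the complex of the two partners, in electronic energy at ωB97M-V/def2-TZVP//B3LYP-D3(BJ)/def2-SVP in the gas phase. How far apart do the two zeros lie? Counted from the complex of the two partners the barrier in electronic energy at B3LYP-D3(BJ)/def2-SVP in the gas phase is 9.0 kcal/mol higher than counted from the separated molecules. The depth of the complex is no sharp number here: in a double-zeta basis close partners borrow each other's basis functions, and that lowers both the complex and the transition state by a few kcal/mol against the separated molecules.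

What does the method do to the number, with the structures left as they are? With the saddle point and the minima on both sides kept as optimised at B3LYP-D3(BJ)/def2-SVP, the barrier in electronic energy above the separated molecules in the gas phase comes to 17.1 kcal/mol at B3LYP-D3(BJ)/def2-SVP, 30.1 kcal/mol at B3LYP/6-31G(d), 18.1 kcal/mol at B3LYP-D3(BJ)/6-31G(d), 22.9 kcal/mol at M06-2X/def2-TZVP and 23.3 kcal/mol at ωB97M-V/def2-TZVP. Each value can then be set against the level of the geometries. From B3LYP-D3(BJ)/def2-SVP to B3LYP/6-31G(d)//B3LYP-D3(BJ)/def2-SVP the barrier, counted from the separated molecules, rises by 13.0 kcal/mol; both barriers are in electronic energy in the gas phase. Next, from B3LYP-D3(BJ)/def2-SVP to B3LYP-D3(BJ)/6-31G(d)//B3LYP-D3(BJ)/def2-SVP the barrier, counted from the separated molecules, moves by 1.0 kcal/mol: the two values count as about the same; both barriers are in electronic energy in the gas phase. Then, from B3LYP-D3(BJ)/def2-SVP to M06-2X/def2-TZVP//B3LYP-D3(BJ)/def2-SVP the barrier, counted from the separated molecules, rises by 5.8 kcal/mol; both barriers are in electronic energy in the gas phase.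

What does a surrounding medium do to the count? The barrier, counted from the separated molecules, rises by 1.3 kcal/mol on the way from the gas phase into a conductor-like polarizable continuum model of toluene, at B3LYP-D3(BJ)/def2-SVP, in electronic energy, and the barrier, counted from the separated molecules, rises by 2.4 kcal/mol on the way from the gas phase into the SMD (solvation model based on density) continuum model of toluene, at B3LYP-D3(BJ)/def2-SVP, in electronic energy. For the second medium, the barrier, counted from the separated molecules, rises by 2.3 kcal/mol on the way from the gas phase into a conductor-like polarizable continuum model of acetonitrile, at B3LYP-D3(BJ)/def2-SVP, in electronic energy, and the barrier, counted from the separated molecules, rises by 2.7 kcal/mol on the way from the gas phase into the SMD (solvation model based on density) continuum model of acetonitrile, at B3LYP-D3(BJ)/def2-SVP, in electronic energy.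

Where does the step lead? The path has a reaction energy that comes to -19.9 kcal/mol between the minima at the two ends of the path, in electronic energy at ωB97M-V/def2-TZVP//B3LYP-D3(BJ)/def2-SVP in the gas phase. It also has a reaction energy that comes to -14.7 kcal/mol between the minima at the two ends of the path, in electronic energy at B3LYP-D3(BJ)/def2-SVP in the gas phase. The two sides have a reaction energy that comes to -27.4 kcal/mol between the separate, relaxed molecules of the two sides, in electronic energy at ωB97M-V/def2-TZVP//B3LYP-D3(BJ)/def2-SVP in the gas phase. The blind forecast of -19.0 kcal/mol for the reaction energy in electronic energy between the separate, relaxed molecules of the two sides at ωB97M-V/def2-TZVP//B3LYP-D3(BJ)/def2-SVP in the gas phase proved 8.4 kcal/mol too high.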